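As drawn, an ethyl group and a fluorine are the two substituents that matter around the reacting atoms, and they stand at different distances from them. In ethylketene, `CCC=[C:1]=[O:5]`, C1 is the central carbon of the cumulated unit. It has a double bond to O5 and a double bond to an unlabelled carbon, and that carbon bears the ethyl group and one hydrogen. The ethyl group is therefore one carbon away from C1. In fluoroketene, `O=[C:9]=[CH:6]F`, C9 is the central carbon, with a double bond to an unlabelled oxygen and a double bond to C6. The fluorine sits directly on C6, a reacting atom, and one hydrogen completes the substitution there.

The reaction as a whole is `CCC=[C:1]=[O:5].O=[C:9]=[CH:6]F>>CC/C=[C:1]1\[O:5][C:9](=O)[C@@H:6]1F`. The fluorine-bearing carbon of one molecule joins the central carbon of the other as C6-C1 forms, and the oxygen of ethylketene joins the central carbon of fluoroketene as C9-O5 forms. In the same step, C6-C9 drops to a single bond and C1-O5 drops to a single bond. Nothing is drawn as breaking outright, and every atom of both molecules remains in the product.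

The product, `CC/C=[C:1]1\[O:5][C:9](=O)[C@@H:6]1F`, holds a four-membered ring. That ring runs through C1, O5, C9 and C6, with O5 as its one oxygen. The ethyl group ends up outside the ring: its carbon chain still ends in the double bond to C1, which is now an exocyclic alkene with a defined geometry as drawn. C9 keeps its double bond to the unlabelled oxygen, and this carbonyl group stands between O5 and C6. The fluorine stays on C6, which also keeps its hydrogen and is a stereocentre in the drawn product, bonded to both C1 and C9.

47 reactions that we have computed ourselves make up a card of this reaction's class: each, as drawn, a [2+2] cycloaddition of two ketenes to a 4-alkylidene beta-lactone (the diketene type), each with a path that joins its two ends; all of them pair two ketenes with at most one group each, and have a halogen as their varied group. The level is ωB97M-V/def2-TZVP//B3LYP-D3(BJ)/def2-SVP in the gas phase, the energies are electronic, and a barrier counts from the separated molecules. The card's median barrier is 13.7 kcal/mol, and eight of ten of its barriers lie between 9.3 kcal/mol and 18.6 kcal/mol. The card's test on itself: each member is left out in turn and given the median of the others; the mean absolute error is 2.9 kcal/mol, and 40% of the estimates lie within two kcal/mol. This reaction's own estimate, made without it, is 13.6 kcal/mol. The calculation gives a barrier of 14.4 kcal/mol. Against the card's middle eight tenths this barrier lies inside the span. At 0.8 kcal/mol too low, the estimate's miss is smaller than the card's mean error of 2.9 kcal/mol. At the saddle point, for C6-C1 eight of ten of the card's reactions have 1.64 Å to 1.92 Å, the card estimates 1.78 Å, and the calculation gives 1.86 Å; for C9-O5 eight of ten of the card's reactions have 2.35 Å to 2.60 Å, the card estimates 2.44 Å, and the calculation gives 2.55 Å. Judged by how far the bond changes have come, the transition state is early.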